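`[CH:7]#[N+:4][CH2-:3].C[Si](C)(C)O[CH:2]=[CH2:6]`

Notes to self, on what "the barrier" means for this one. Start with the drawing. The first molecule is a chain of three heavy atoms: C7 carries one hydrogen and a triple bond to N4, N4 carries the formal plus charge, and next to it C3 is a methylene end with the formal minus charge. Neither C7 nor C3 has a substituent. The second molecule has a carbon-carbon double bond: C2 carries the trimethylsilyloxy group through oxygen, and C6 is a plain methylene end. Drawn out, the step is `[CH:7]#[N+:4][CH2-:3].C[Si](C)(C)O[CH:2]=[CH2:6]>>C[Si](C)(C)O[C@@H:2]1[CH:7]=[N:4][CH2:3][CH2:6]1`.

As drawn, from left to right, this step is a 1,3-dipolar cycloaddition of a nitrile ylide to an alkene.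

Reading the two sides: C7-C2 forms and C3-C6 forms, and C2-C6 drops to a single bond. C2, C7, N4, C3 and C6 make up a five-membered ring, with the silyloxy group still on C2. C7 and N4 stay joined, now by a double bond as drawn.

So what is open? How high is the climb to the saddle point on this path? What happens to that figure as I move from one kind of energy to the next, with the saddle point itself unchanged? And where does the step end up?

The setting, unless another is named: electronic energy, ωB97M-V/def2-TZVP//B3LYP-D3(BJ)/def2-SVP, the gas phase, with a barrier measured from the separated molecules.

The calculation puts the saddle point at a barrier of 10.1 kcal/mol at ωB97M-V/def2-TZVP//B3LYP-D3(BJ)/def2-SVP in the gas phase, in electronic energy, above the separated molecules. Zero-point energy is the next rung, and there the same saddle point stands at a barrier of 11.7 kcal/mol at ωB97M-V/def2-TZVP//B3LYP-D3(BJ)/def2-SVP in the gas phase, in electronic energy with zero-point energy, above the separated molecules. Enthalpy comes after that, with a barrier of 10.9 kcal/mol at ωB97M-V/def2-TZVP//B3LYP-D3(BJ)/def2-SVP in the gas phase, in enthalpy, above the separated molecules. For the correction alone, going from electronic energy to enthalpy at B3LYP-D3(BJ)/def2-SVP in the gas phase moves the barrier, counted from the separated molecules, by 0.8 kcal/mol: the two values count as about the same.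

Free energy is the next rung, and here I note a barrier of 23.7 kcal/mol at ωB97M-V/def2-TZVP//B3LYP-D3(BJ)/def2-SVP in the gas phase, in free energy (harmonic, 1 atm), above the separated molecules. Seen as a correction, going from electronic energy to free energy (harmonic, 1 atm) at B3LYP-D3(BJ)/def2-SVP in the gas phase raises the barrier, counted from the separated molecules, by 13.6 kcal/mol.

Then the low modes. The treatment after Grimme gives each vibration an entropy between that of a harmonic oscillator and that of a free rotor, closer to the rotor the softer the vibration, while zero-point energy and enthalpy stay harmonic. With it, the saddle point stands at a barrier of 24.2 kcal/mol at ωB97M-V/def2-TZVP//B3LYP-D3(BJ)/def2-SVP in the gas phase, in free energy (low modes after Grimme, 1 atm), above the separated molecules.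

The last switch is the standard state. The harmonic treatment now gives a barrier of 21.8 kcal/mol at ωB97M-V/def2-TZVP//B3LYP-D3(BJ)/def2-SVP in the gas phase, in free energy (harmonic, 1 M), above the separated molecules. The Grimme treatment gives a barrier of 22.3 kcal/mol at ωB97M-V/def2-TZVP//B3LYP-D3(BJ)/def2-SVP in the gas phase, in free energy (low modes after Grimme, 1 M), above the separated molecules.

Now the far end of the path. The step has a reaction energy of -68.4 kcal/mol at ωB97M-V/def2-TZVP//B3LYP-D3(BJ)/def2-SVP in the gas phase, in electronic energy, between the minima at the two ends of the path. The same path has a reaction energy of -59.9 kcal/mol at B3LYP-D3(BJ)/def2-SVP in the gas phase, in electronic energy, between the minima at the two ends of the path.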